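`CC[C:5]#[N+:7][N-:6]C.FC(F)(F)[N:8]=[CH2:2]`

Ring first. Five atoms make up the ring at the transition state: C5, N7 and N6 come from one molecule, C2 and N8 from the other. The step as drawn:

`CC[C:5]#[N+:7][N-:6]C.FC(F)(F)[N:8]=[CH2:2]>>CC[C:5]1=[N:7][N:6](C)[CH2:2][N:8]1C(F)(F)F`

The step drawn here, read from left to right, is a 1,3-dipolar cycloaddition of a nitrile imine to an imine.

Left side, piece by piece. In `CC[C:5]#[N+:7][N-:6]C` an ethyl group sits on C5, and C5 is triply bonded to N7. N7 carries the formal plus charge. N6, next to it, carries the formal minus charge and a methyl group. In `[CH2:2]=[N:8]C(F)(F)F` a methylene end, C2, is doubly bonded to N8, and N8 carries the trifluoromethyl group.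

Right side. The product `CC[C:5]1=[N:7][N:6](C)[CH2:2][N:8]1C(F)(F)F` is a five-membered ring. C5 keeps the ethyl group and is doubly bonded to N7, and N7 is singly bonded to N6. N6 keeps its methyl group and is bonded to C2. C2 is now a methylene link between N6 and N8, and N8 keeps the trifluoromethyl group and is bonded to C5. No formal charges remain on this side.

Two bonds form: C5-N8 and N6-C2. N8-C2 drops to a single bond. C5-N7 is drawn triple on the left and double on the right.

Two things are left to the calculation: where the transition state lies and how high the climb to it is. Bookkeeping for these notes: energies are given in electronic energy at B3LYP-D3(BJ)/def2-SVP in the gas phase, unless something else is named, and a barrier is counted from the complex of the two partners. Charges are IAO charges and bond orders are Wiberg bond orders in the IAO basis.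

Where does the transition state lie? The transition state comes at 23% of the stretch of the path in which the bonds change. The atoms to look at are C5, N8, N6 and C2: at 23% of the stretch of the path in which the bonds change the electronic energy at B3LYP-D3(BJ)/def2-SVP in the gas phase is 1.7 kcal/mol above the complex of the two partners, with C5-N8 at 2.41 Å (bond order 0.16), N6-C2 at 2.17 Å (0.32).

How high is the barrier? The path has a barrier in electronic energy above the complex of the two partners at B3LYP-D3(BJ)/def2-SVP in the gas phase that comes to 1.7 kcal/mol. Beside it stands a barrier in electronic energy above the complex of the two partners at ωB97M-V/def2-TZVP//B3LYP-D3(BJ)/def2-SVP in the gas phase that comes to 2.3 kcal/mol.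

How far have the two forming bonds come at the transition state, going by bond order? The two forming bonds have made 18% of their change in bond order at the transition state, on average: by that measure (under 40% early, over 60% late) it is early; where it lies on the way, in per cent of the stretch, is another measure. Along the path the bonds change in one stage.

Now C5-N8 and N6-C2 again: at 100% of the stretch of the path in which the bonds change the electronic energy at B3LYP-D3(BJ)/def2-SVP in the gas phase is 47.5 kcal/mol below the complex of the two partners, with C5-N8 at 1.50 Å (bond order 0.95), N6-C2 at 1.47 Å (0.97).

The point at 100% of that stretch is not the path's end: its energy stands 8.9 kcal/mol above the minimum at the product end of the path. The calculation gives a -56.4 kcal/mol reaction energy in electronic energy between the minima at the two ends of the path at B3LYP-D3(BJ)/def2-SVP in the gas phase.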